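Which bonds change in `COC(=O)[c:1]1[n:2][n:9][n:7](C(OC)OC)[n:3]1>>COC(=O)[C:1]#[N+:3][N-:7]C(OC)OC.[N:2]#[N:9]`, and what margin belongs on the barrier of a further step of its class? The step drawn here, read from left to right, is a loss of dinitrogen from a 2-substituted tetrazole to a nitrile imine. C1-N2 and N7-N9 are the two bonds that break, and the drawing shows no bond forming between atoms that were apart. The ring of the reactant, `COC(=O)[c:1]1[n:2][n:9][n:7](C(OC)OC)[n:3]1`, is five-membered and runs C1, N2, N9, N7, N3 and back to C1, with one carbon and four nitrogens. The two breaks cut this ring into two fragments. N2 and N9 make up `[N:2]#[N:9]`, where N9-N2 is drawn as a triple bond. The other fragment, `COC(=O)[C:1]#[N+:3][N-:7]C(OC)OC`, is an open chain through C1, N3 and N7. C1-N3 is drawn as a triple bond in it, N3 carries a formal positive charge and N7 a formal negative charge. In the reactant, C1 has as its neighbours N2, N3 and the carbonyl carbon of the methyl ester group. N7 has as its neighbours N9, N3 and the carbon of a dimethoxymethyl group, which holds two methoxy groups and one hydrogen. The geometries are those optimised in the gas phase, and a solvent model enters by single-point energies on them; every barrier is taken from the reactant at its lowest located minimum; all barriers rest on electronic energies from B3LYP-D3(BJ)/def2-SVP. From a conductor-like polarizable continuum model of acetonitrile to the SMD (solvation model based on density) continuum model of acetonitrile this step's barrier goes from 42.5 kcal/mol to 43.9 kcal/mol; that makes a shift of +1.4 kcal/mol. Among the steps counted for the class, 274 in all, the same change of model shifts the barrier by +1.1 kcal/mol in the median, and by +0.7 kcal/mol to +1.3 kcal/mol in eight of ten; this step, itself counted, lies above that span. With a further step of the class in view, the class's rule gives that step's barrier in the SMD model of acetonitrile as the one in the conductor-like model of acetonitrile plus 1.1 kcal/mol; the margin on that is 0.4 kcal/mol, the farthest that the span runs from its median; the margin is as wide as the shift scatters in the class and says nothing of a model's accuracy. Taking this step as the case, 42.5 kcal/mol plus 1.1 kcal/mol is 43.6 kcal/mol; computed in the SMD model of acetonitrile, the barrier is 43.9 kcal/mol, so that 0.3 kcal/mol lies between the two, inside the margin; had nothing been added, 1.4 kcal/mol would lie between the two; a step past the span's end nearer the median may still be inside the margin, which goes by the longer side.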